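Question: for `[CH:5]#[N+:1][O-:9].C/[N:4]=[CH:6]/c1cccc(OC(F)(F)F)c1>>C[N:4]1[CH:5]=[N:1][O:9][C@@H:6]1c1cccc(OC(F)(F)F)c1`, how high is the barrier, and how far does that number differ from one level of theory to the next?

Two new bonds have to be made, C5-N4 and O9-C6, and none is broken as drawn. C5-N1, a triple bond in `[CH:5]#[N+:1][O-:9]`, is a double bond in the product, and N4-C6 drops to a single bond. The two ends of `[CH:5]#[N+:1][O-:9]`, the carbon C5 and the oxygen O9, add across N4-C6 of `C/[N:4]=[CH:6]/c1cccc(OC(F)(F)F)c1`. The product `C[N:4]1[CH:5]=[N:1][O:9][C@@H:6]1c1cccc(OC(F)(F)F)c1` holds a new ring of five atoms: N4, C5, N1, O9 and C6. The step drawn here, read from left to right, is a 1,3-dipolar cycloaddition of a nitrile oxide to an imine.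

At the saddle point the reacting atoms form a ring of five atoms. The saddle point and the minima on both sides were optimised at B3LYP-D3(BJ)/def2-SVP, and every other level is a single point on those structures. How high is the barrier at the geometry's own level, and what becomes of it at the others?

Unless the sentence names something else, read every energy as electronic energy at B3LYP-D3(BJ)/def2-SVP in the gas phase and every barrier as measured from the separated molecules. The calculation gives a barrier that comes to 8.2 kcal/mol above the separated molecules, in electronic energy at B3LYP-D3(BJ)/def2-SVP in the gas phase. The step as a whole comes with a reaction energy of -36.4 kcal/mol between the separate, relaxed molecules of the two sides, in electronic energy at B3LYP-D3(BJ)/def2-SVP in the gas phase.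

The next two levels keep this functional and change the basis set. The first of them yields a barrier that comes to 7.0 kcal/mol above the separated molecules, in electronic energy at B3LYP-D3(BJ)/6-31G(d)//B3LYP-D3(BJ)/def2-SVP in the gas phase. For the whole step it yields a reaction energy of -39.4 kcal/mol between the separate, relaxed molecules of the two sides, in electronic energy at B3LYP-D3(BJ)/6-31G(d)//B3LYP-D3(BJ)/def2-SVP in the gas phase. With B3LYP-D3(BJ)/def2-SVP as the reference, B3LYP-D3(BJ)/6-31G(d)//B3LYP-D3(BJ)/def2-SVP gives a barrier, counted from the separated molecules, that is 1.2 kcal/mol lower, in electronic energy in the gas phase.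

The second basis set brings a barrier that comes to 10.5 kcal/mol above the separated molecules, in electronic energy at B3LYP-D3(BJ)/def2-TZVP//B3LYP-D3(BJ)/def2-SVP in the gas phase. Beside it stands a reaction energy of -31.9 kcal/mol between the separate, relaxed molecules of the two sides, in electronic energy at B3LYP-D3(BJ)/def2-TZVP//B3LYP-D3(BJ)/def2-SVP in the gas phase. With B3LYP-D3(BJ)/def2-SVP as the reference, B3LYP-D3(BJ)/def2-TZVP//B3LYP-D3(BJ)/def2-SVP gives a barrier, counted from the separated molecules, that is 2.3 kcal/mol higher, in electronic energy in the gas phase.

What of a second functional, taken with two basis sets? One pairing yields a barrier that comes to 11.8 kcal/mol above the separated molecules, in electronic energy at M06-2X/6-31G(d)//B3LYP-D3(BJ)/def2-SVP in the gas phase. Its figure for the whole step is a reaction energy of -45.2 kcal/mol between the separate, relaxed molecules of the two sides, in electronic energy at M06-2X/6-31G(d)//B3LYP-D3(BJ)/def2-SVP in the gas phase. With B3LYP-D3(BJ)/def2-SVP as the reference, M06-2X/6-31G(d)//B3LYP-D3(BJ)/def2-SVP gives a barrier, counted from the separated molecules, that is 3.6 kcal/mol higher, in electronic energy in the gas phase.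

The other pairing brings a barrier that comes to 12.5 kcal/mol above the separated molecules, in electronic energy at M06-2X/6-311+G(d,p)//B3LYP-D3(BJ)/def2-SVP in the gas phase. With it comes a reaction energy of -41.1 kcal/mol between the separate, relaxed molecules of the two sides, in electronic energy at M06-2X/6-311+G(d,p)//B3LYP-D3(BJ)/def2-SVP in the gas phase. With B3LYP-D3(BJ)/def2-SVP as the reference, M06-2X/6-311+G(d,p)//B3LYP-D3(BJ)/def2-SVP gives a barrier, counted from the separated molecules, that is 4.3 kcal/mol higher, in electronic energy in the gas phase.

There remains a third functional, on the basis set of the geometry's own level. It yields a barrier that comes to 12.2 kcal/mol above the separated molecules, in electronic energy at ωB97X-D/def2-SVP//B3LYP-D3(BJ)/def2-SVP in the gas phase. For the whole step it has a reaction energy of -42.7 kcal/mol between the separate, relaxed molecules of the two sides, in electronic energy at ωB97X-D/def2-SVP//B3LYP-D3(BJ)/def2-SVP in the gas phase. With B3LYP-D3(BJ)/def2-SVP as the reference, ωB97X-D/def2-SVP//B3LYP-D3(BJ)/def2-SVP gives a barrier, counted from the separated molecules, that is 4.0 kcal/mol higher, in electronic energy in the gas phase.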